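Bonds to make and break in `[CH3:8][OH:1].FC(F)(F)[C:6](c1ccccc1Cl)=[O:5]>>[CH2:8]=[O:1].FC(F)(F)[C@H:6](c1ccccc1Cl)[OH:5]`: H8-C6 and H1-O5 form, H8-C8 and O1-H1 break. As drawn, from left to right, this step is an uncatalysed transfer of two hydrogens from an alcohol to a carbonyl group. The alcohol is methanol, `[CH3:8][OH:1]`: C8 is its methyl carbon, carrying H8 and two other hydrogens, and O1 is the hydroxyl oxygen, carrying H1. The carbonyl partner is a ketone, `[O:5]=[C:6](c1ccccc1Cl)C(F)(F)F`: C6 is the carbonyl carbon, double-bonded to O5, and it carries no hydrogen. Its other two substituents are a trifluoromethyl group and a benzene ring. Note the chlorine on that ring: it stands on the ring carbon right next to the one bonded to C6. H8 passes from C8 to C6, a carbon-to-carbon transfer. H1 passes from O1 to O5, an oxygen-to-oxygen transfer. C8-O1 rises to a double bond. The product from methanol is formaldehyde, `[CH2:8]=[O:1]`, with two hydrogens on C8 and none on O1. C6-O5 drops to a single bond, and O5 ends as a hydroxyl oxygen carrying the former H1. The second product is `[OH:5][C@@H:6](c1ccccc1Cl)C(F)(F)F`, and its C6 carries four different groups: the former H8, the O5 hydroxyl, the trifluoromethyl group and the chlorinated ring. C6 is a stereocentre in this product, and the drawing gives one configuration. All four species are neutral as drawn, with no formal charge on any atom. Each barrier stands above the separated molecules; one level serves throughout, B3LYP-D3(BJ)/def2-SVP, and the energies are electronic; no structure was relaxed in a solvent model: each such model acts on the gas-phase geometries as they are. The barrier of this step is 16.4 kcal/mol in the gas phase, 19.2 kcal/mol in a conductor-like polarizable continuum model of acetonitrile: a change of +2.8 kcal/mol. Taking the 249 counted steps of the class together, this change of medium moves the barrier by +2.4 kcal/mol in the median; +1.7 kcal/mol to +3.0 kcal/mol covers eight of ten steps; this step belongs to those counted and lies within that span. Should a further step of the class come up, the class's rule gives that step's barrier in the conductor-like model of acetonitrile as the one in the gas phase plus 2.4 kcal/mol, in most cases within 0.7 kcal/mol (so far does the span reach from its median); the margin takes up the spread of the shift: how near a continuum model comes to a real solvent is another matter. Worked through for this step, 16.4 kcal/mol plus 2.4 kcal/mol equals 18.8 kcal/mol; computed in the conductor-like model of acetonitrile, the barrier is 19.2 kcal/mol, so that 0.4 kcal/mol lies between the two, inside the margin; without the 2.4 kcal/mol of the rule the gap is 2.8 kcal/mol.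

How often such an estimate holds was counted on some computed cases of the class; for further cases it may hold less often.

With the geometries unchanged, a better level, ωB97M-V/def2-TZVP, gives this step a gas-phase barrier of 25.9 kcal/mol.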